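A cyano group sits on each reacting carbon of the alkyne `N#C[C:6]#[C:8]C#N`, one on C6 and one on C8, and the triple bond C6-C8 joins the two. In the sulfenic acid `C[S:5][OH:9]`, S5 bears a methyl group and a single bond to O9, and O9 bears H9. The reaction is drawn as `N#C[C:6]#[C:8]C#N.C[S:5][OH:9]>>C[S@@:5](/[C:8](C#N)=[CH:6]/C#N)=[O:9]`. As drawn, from left to right, this step is a syn addition of a sulfenic acid to an alkyne over five centres, giving the vinyl sulfoxide. The O9-H9 bond breaks. C6-C8 drops to a double bond, and S5-O9 rises to a double bond. The product `C[S@:5](=[O:9])/[C:8](C#N)=[CH:6]/C#N` has two new bonds: C6-H9, which puts H9 on C6 beside its cyano group, and C8-S5, which puts the sulfur on C8 beside its cyano group. S5 now bears the methyl group, O9 and C8, and is drawn with a defined configuration. Gas phase, electronic energies, barriers from the separated molecules; the geometries come from B3LYP-D3(BJ)/def2-SVP. This step's barrier reads 2.6 kcal/mol at B3LYP-D3(BJ)/def2-SVP and 5.8 kcal/mol at ωB97M-V/def2-TZVP, a move by +3.2 kcal/mol. The median move among 338 steps of its class computed alike is +6.1 kcal/mol; eight of ten moves range from +5.4 kcal/mol to +6.8 kcal/mol: this step lies under the lower end of that span. For a next step computed alike expect the barrier at ωB97M-V/def2-TZVP within 0.7 kcal/mol of its barrier at B3LYP-D3(BJ)/def2-SVP plus the class's median: for eight of ten or more of the counted steps the allowance was enough. The bare distance between this step's two barriers is 3.2 kcal/mol; the median puts the sum at 8.7 kcal/mol, a distance of 2.9 kcal/mol: outside the allowance. This step belongs to the 338 steps counted.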